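`CO/[CH:9]=[CH:1]\[CH:8]=[CH2:4].N#C[C:3]#[CH:7]>>CO[C@@H:9]1[CH:1]=[CH:8][CH2:4][C:3](C#N)=[CH:7]1`

`Cl/[CH:9]=[CH:1]\[CH:8]=[CH2:4].N#C[C:3]#[CH:7]>>N#C[C:3]1=[CH:7][C@@H:9](Cl)[CH:1]=[CH:8][CH2:4]1`

The pair shown is made of two reactions of a single class: from left to right as drawn, a Diels-Alder reaction with an alkyne as the dienophile each time.

Both members hold one alkyne on the left-hand side, with the cyano group on C3 and a hydrogen on C7. Beside it stands a chain of four carbons, C9, C1, C8 and C4, with double bonds at C1-C9 and C4-C8 and a single bond at C8-C1. The right-hand side of each reaction is one molecule, built on a ring of six carbon atoms, read round as C9, C1, C8, C4, C3, C7. That ring closes through two new bonds, C4-C3 and C9-C7, which the left-hand side lacks. No bond is gone. C1-C9 and C4-C8 each drop to a single bond; C8-C1 rises to a double bond; C3-C7, triple on the left, drops to a double bond. The one changed group stands on C9: a methoxy group, bound through its oxygen, in the methoxy member, and a chlorine atom in the chloro member. It sits directly on an atom whose bonds change, on both sides. On the left-hand side C9 is an end of the chain, in the double bond C1-C9; on the right-hand side C9 is a ring atom bearing the group and one hydrogen, joined to C1 and C7 by single bonds.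

Lower means more negative or less positive, and a lower member is named only where the two differ by more than 1.0 kcal/mol; for both members the reaction energy is taken between the separate, relaxed molecules of the two sides, right-hand side less left-hand side; neither kind of energy has structures of its own: structures and harmonic frequencies are those of B3LYP-D3(BJ)/def2-SVP; what is compared throughout is the reaction energy at B3LYP-D3(BJ)/def2-SVP in the gas phase; each free energy is that of ideal gases at 1 atm and 298.15 K; two molecules end as one in both reactions: translation and rotation are given up for vibration, a loss of entropy that the free energy counts and the electronic energy does not. In electronic energy, -61.1 kcal/mol is computed as the reaction energy of the methoxy member, -66.5 kcal/mol as that of the chloro member: the chloro member is lower in reaction energy by 5.4 kcal/mol. In free energy the reaction energy of the methoxy member is -43.9 kcal/mol and that of the chloro member -49.8 kcal/mol, so that the chloro member lies 5.9 kcal/mol lower. The chloro member's reaction energy less the methoxy member's equals the energy of an exchange on paper, in which the chloro member's reaction runs forwards and the methoxy member's backwards. The step from electronic energy to free energy changes the reaction energy of the methoxy member by +17.2 kcal/mol and that of the chloro member by +16.7 kcal/mol; the difference reads -5.4 kcal/mol in electronic energy and -5.9 kcal/mol in free energy and so changes by 0.5 kcal/mol. Within the class (67 counted pairs from 89 reactions), this change of the kind of energy shifts a reaction energy by 16.5 kcal/mol and the difference within a pair by 0.4 kcal/mol, median sizes; in eight pairs out of ten the difference changes by at most 0.6 kcal/mol; a lower member is named in electronic energy in 53 pairs; in free energy that member stays lower in 51, gives way in none, and the call is too close in 2; this pair is part of that count. If a further pair from the class is to be judged, take the difference in free energy to be its value in electronic energy: within 0.6 kcal/mol of that value eight times out of ten; the ranking is kept in 51 of 53 ranked pairs; single reaction energies are shifted at least twice as much, 16.5 kcal/mol against 0.4 kcal/mol in the median; whether the harmonic treatment is right in itself, these counts do not say. For this pair the rule is off by 0.5 kcal/mol, a miss within the 0.6 kcal/mol that covers eight pairs in ten; and the chloro member keeps the lower reaction energy from electronic energy to free energy.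

How often such an estimate holds was counted on some computed cases of the class; for further cases it may hold less often.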